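`C/[N:1]=[N+:3](\C)[N-:7]C(=O)C(F)(F)F.CO[C:8](C)=[CH2:5]>>CO[C@@:8]1(C)[N:1](C)[N:3](C)[N:7](C(=O)C(F)(F)F)[CH2:5]1`

`C/[N:1]=[N+:3](\C)[N-:7]C(=O)C(F)(F)F.C[C:8](CC#N)=[CH2:5]>>C[N:1]1[N:3](C)[N:7](C(=O)C(F)(F)F)[CH2:5][C@@:8]1(C)CC#N`

Taken from left to right as drawn, each of the two reactions is a 1,3-dipolar cycloaddition of an azimine to an alkene.

Both reactions start from the same azimine, `C/[N:1]=[N+:3](\C)[N-:7]C(=O)C(F)(F)F`. In it N1 bears a methyl group and is double-bonded to N3, N3 bears a methyl group and a formal positive charge, and N7 bears a trifluoroacetyl group and a formal negative charge. The alkene in both reactions has a methylene end, C5, double-bonded to C8, and C8 carries a methyl group. On the left-hand side of the methoxy member, the azimine stands beside `[CH2:5]=[C:8](C)OC`; on the left-hand side of the cyanomethyl member, it stands beside `[CH2:5]=[C:8](C)CC#N`. Each right-hand side is a single molecule: `CO[C@:8]1(C)[CH2:5][N:7](C(=O)C(F)(F)F)[N:3](C)[N:1]1C` for the methoxy member and `C[N:3]1[N:7](C(=O)C(F)(F)F)[CH2:5][C@@:8](C)(CC#N)[N:1]1C` for the cyanomethyl member. Each of these molecules holds a five-membered ring of three nitrogen atoms and two carbon atoms, and neither carries a formal charge. In both members, two bonds form, N1-C8 and N7-C5. N1-N3 drops to a single bond, and C8-C5 drops to a single bond. Every pair of atoms bonded on the left-hand side remains bonded on the right-hand side. The one changed group sits on C8, an atom whose bonds change, on both sides of each reaction. In the methoxy member, an oxygen atom is bonded directly to C8. In the cyanomethyl member, a methylene carbon is bonded to C8 and carries the cyano group, one atom away from C8.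

The reaction energies compared are electronic ones, from the single level B3LYP-D3(BJ)/def2-SVP; the structures of reactants and products were optimised once, in the gas phase, and both media use them; one definition serves both members: right-hand side less left-hand side, taken between the separate, relaxed molecules of the two sides; which member has the lower, that is the more negative, reaction energy is said only for differences above 1.0 kcal/mol.

In the gas phase the methoxy member shows a reaction energy of -38.6 kcal/mol, the cyanomethyl member one of -41.8 kcal/mol: the cyanomethyl member is lower in reaction energy by 3.2 kcal/mol.

In a conductor-like polarizable continuum model of toluene the reaction energy of the methoxy member is -35.5 kcal/mol and that of the cyanomethyl member -38.5 kcal/mol; the two differ by 3.0 kcal/mol, with the cyanomethyl member the lower.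

The cyanomethyl member's reaction energy less the methoxy member's equals the energy of an exchange on paper, in which the cyanomethyl member's reaction runs forwards and the methoxy member's backwards.

From the gas phase to the conductor-like model of toluene, +3.1 kcal/mol is the shift of the methoxy member's reaction energy and +3.3 kcal/mol that of the cyanomethyl member's; the difference between the two changes by 0.2 kcal/mol, from -3.2 kcal/mol to -3.0 kcal/mol.

The count for this class covers 300 pairs built from 222 reactions: by size, reaction energies shift by 3.3 kcal/mol in the median and differences change by 0.5 kcal/mol; eight in ten differences change by no more than 0.9 kcal/mol; ranking is possible in the gas phase for 235 pairs: in the conductor-like model of toluene the ranking comes out the same in 218, opposite in none, too close to call in 17; this pair was itself counted for the class.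

For a pair of the class that was not counted, take the difference as it stands in the gas phase and use that value in the conductor-like model of toluene: eight pairs out of ten stay within 0.9 kcal/mol; in 218 of the 235 ranked pairs the lower member stays the same; a difference changes by 0.5 kcal/mol in the median, a reaction energy on its own shifts by 3.3 kcal/mol: at least twice as much; what is measured is the change of medium, not the error of the continuum model.

In this pair the difference changes by 0.2 kcal/mol, within the rule's 0.9 kcal/mol; in the gas phase as in the conductor-like model of toluene, the lower reaction energy belongs to the cyanomethyl member.

How often such an estimate holds was counted on some computed cases of the class; for further cases it may hold less often.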